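Let us read the groups off the drawing, and here is the step to read them from: `[CH3:4][OH:6].c1ccc(/[CH:7]=[N:1]/c2ncco2)cc1>>[CH2:4]=[O:6].c1ccc([CH2:7][NH:1]c2ncco2)cc1`. As drawn, from left to right, this step is an uncatalysed transfer of two hydrogens from an alcohol to an imine.

What sits on the reacting atoms of the alcohol? The molecule is methanol, `[CH3:4][OH:6]`, and it has just two atoms heavier than hydrogen, C4 and O6. C4 carries three hydrogens, one of them H4, and its one other neighbour is O6. O6 carries H6. Each reacting atom of the alcohol is therefore bonded to the other and to hydrogen alone.

Now the imine, `[CH:7](=[N:1]\c1ncco1)/c1ccccc1`. What stands on C7? A phenyl ring and one hydrogen, and C7 is joined to N1 by the double bond. And what stands on N1? A second ring, bonded through a ring carbon that has a ring oxygen on one side and a ring nitrogen on the other. That second ring has five atoms: three carbons, one oxygen and one nitrogen. The phenyl ring has six carbons. You will notice that N1 bears no hydrogen in the imine. No atom in the drawing carries a formal charge.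

Which bonds must change? Compare the two sides atom by atom. H4 starts on C4 and ends on C7: H4-C4 breaks and H4-C7 forms. H6 starts on O6 and ends on N1: O6-H6 breaks and H6-N1 forms. So two bonds form and two break, all four of them bonds to hydrogen, and all in the same step. Look at the pairing: the hydrogen that leaves carbon arrives on carbon, and the hydrogen that leaves oxygen arrives on nitrogen. Two other bonds change their order: C4-O6 rises to a double bond, and C7-N1 drops to a single bond.

What stands on the right, then? Formaldehyde, `[CH2:4]=[O:6]`, in which C4 bears two hydrogens, and the amine `c1ccc([CH2:7][NH:1]c2ncco2)cc1`, in which C7 bears two hydrogens and the phenyl ring, and N1 bears the former H6 and its ring.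

How far a bond has come means the share that it has made of its change in Wiberg bond order between the path's two ends; energies are electronic, at B3LYP-D3(BJ)/def2-SVP, in the gas phase, counted from the complex of the two partners. The step has a barrier of 35.6 kcal/mol and a reaction energy of +3.7 kcal/mol. The saddle point has H4-C7 at 1.46 Å (bond order 0.38), H6-N1 at 1.17 Å (bond order 0.56), H4-C4 at 1.31 Å (bond order 0.54) and O6-H6 at 1.32 Å (bond order 0.32). The 38 steps of its class, computed alike, have a median of 52% for how far the four forming and breaking bonds have come at the saddle point, and eight of ten lie between 49% and 56%; here it is 53% on the mean: this step lies inside that span. Halved at the median of their reaction energies, +2.2 kcal/mol, these steps show a median of 50% at the saddle points of the less uphill half and of 53% in the other half: in this class the bonds have come less far at the saddle points of the less uphill steps; this step is of the more uphill half. Three classes, computed alike and ordered by their median reaction energies, each with that median and, behind it, the median of how far the bonds have come at its saddle points: 205 steps of the kind a Curtius rearrangement: -47.6 kcal/mol, 34%; 33 steps of the kind a four-centre beta-elimination of a 2-substituted ethylsilane: -6.3 kcal/mol, 54%; this step's own class, 38 steps: +2.2 kcal/mol, 52%. Eight of ten or more of the steps of this step's class keep within 4 points of its median; allow for as much on a next step of the class; less far the less uphill that next step is. At the more reliable ωB97M-V/def2-TZVP the median reaction energy for the Curtius rearrangement would be about -56 kcal/mol in place of -47.6 kcal/mol.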